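`[H]/N=C(/[CH:9]=[O:4])[C:1](C)([OH:6])[CH3:7]`

What does it take to make C9-C7 and O4-H6 and to break C7-C1 and O6-H6 in `[H]/N=C(/[CH:9]=[O:4])[C:1](C)([OH:6])[CH3:7]>>[H]/N=C(/[CH:9]([OH:4])[CH3:7])[C:1](C)=[O:6]`, and what barrier does the calculation give for that step? The steps of one class all share one pattern of changing bonds between the same elements; in this step a carbon-carbon bond forms, a hydrogen-oxygen bond forms, a carbon-carbon bond breaks, a hydrogen-oxygen bond breaks, a carbon-oxygen single bond becomes a double bond and a carbon-oxygen double bond becomes a single bond; the members are steps that start from one molecule, taken from two public data sets and computed anew. In the steps of one class the same bonds change and the same ones share an atom; the members have at most 10 non-hydrogen atoms.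

The reactant is an imine with a hydrogen on its nitrogen, and it carries no formal charge. The imine carbon, which has no label, bears two neighbours. One is the formyl carbon C9, which holds one hydrogen and a double bond to O4. The other is the tertiary alcohol carbon C1, which holds two methyl groups and the hydroxyl oxygen O6, and O6 holds H6. One of these two methyl groups is C7. C1 and C9 stand on the same carbon and share no bond, and O4 bears no hydrogen. In this one step the methyl carbon C7 passes from C1 to C9, while H6 passes from O6 to O4. At the saddle point the reacting atoms C7, C1, O6, H6, O4 and C9 form a ring of six atoms. New in the product are a ketone at C1, which keeps one methyl group and now has a double bond to O6, and a secondary alcohol at C9, which now bears C7 and the hydroxyl group of O4 and the former H6.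

Counted from the minimum at the reactant end of the path: electronic energies, gas phase, geometries from B3LYP-D3(BJ)/def2-SVP throughout. 61.6 kcal/mol at B3LYP-D3(BJ)/def2-SVP, 69.8 kcal/mol at ωB97M-V/def2-TZVP: this step's barrier moves by +8.2 kcal/mol between the two. The 178 steps of its class computed alike show +4.3 kcal/mol in the median for that change, eight of ten between +1.9 kcal/mol and +7.0 kcal/mol: this step lies over the upper end of that span. The barrier at B3LYP-D3(BJ)/def2-SVP with the class's median added came within 2.7 kcal/mol of the barrier at ωB97M-V/def2-TZVP in eight of ten or more of these steps: allow for as much on a next step of the class. If nothing is added, this step's barrier at B3LYP-D3(BJ)/def2-SVP is 8.2 kcal/mol off the one at ωB97M-V/def2-TZVP; once the median is added the distance is 3.9 kcal/mol (the sum: 65.9 kcal/mol): outside the allowance. This step belongs to the 178 steps counted.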